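`COC(=O)[C:7]1=[CH:8][C@@H:6]2[C:2](=O)[O:11][C@H:10]1[C:9](SC)=[C:3]2C`

Notes on the bridged ring, for later. Read the drawing of the reactant. C6 and C10 are the two ring carbons that hold the bridge, and each carries one hydrogen. C6 is bonded to the carbonyl carbon C2, C10 is bonded to the ring oxygen O11, and C2 and O11 are bonded to each other, so the bridge is a lactone link of two atoms. Beside C10 stand C7, which carries the methyl ester group, and C9, which carries the methylthio group. Beside C6 stand C8, which carries only a hydrogen, and C3, which carries the methyl group. C7 and C8 share a double bond as drawn, and so do C9 and C3. The carbon ring of the reactant has six members.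

The step as drawn: `COC(=O)[C:7]1=[CH:8][C@@H:6]2[C:2](=O)[O:11][C@H:10]1[C:9](SC)=[C:3]2C>>COC(=O)[c:7]1[cH:8][cH:6][c:3](C)[c:9](SC)[cH:10]1.O=[C:2]=[O:11]`. The step drawn here, read from left to right, is a retro-Diels-Alder loss of carbon dioxide from the bicyclic adduct of a 2-pyrone and an alkyne.

Two bonds break, C6-C2 and C10-O11. O11-C2 rises to a double bond, and C2 and O11 leave as carbon dioxide. The carbon ring stays and comes out as a benzene ring, with the ester group on C7, the methylthio group on C9 and the methyl group on C3. C6, C8 and C10 keep their hydrogens.

The two bonds to follow are C6-C2 and C10-O11. Barriers are counted from the minimum at the reactant end of the path; unless something else is named they are given in electronic energy, in the gas phase, at B3LYP-D3(BJ)/def2-SVP. By bond order is meant the Wiberg bond order in the IAO basis.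

Look at the bridge atoms C2 and O11 here: 3% into the stretch of the path in which the bonds change, the electronic energy at B3LYP-D3(BJ)/def2-SVP in the gas phase stands at 5.5 kcal/mol above the minimum at the reactant end of the path; C6-C2 is 1.57 Å long (bond order 0.87), C10-O11 is 1.58 Å long (0.82).

Where does the transition state lie? The transition state lies at 36% of the stretch of the path in which the bonds change.

How far have the two breaking bonds changed there? The two breaking bonds have made 40% of their change in bond order at the transition state, on average: by that measure (under 40% early, over 60% late) it is central; where it lies on the way, in per cent of the stretch, is another measure.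

How high is the climb? The climb comes out as a barrier of 15.9 kcal/mol in electronic energy above the minimum at the reactant end of the path at B3LYP-D3(BJ)/def2-SVP in the gas phase. Beside it stands a barrier of 20.0 kcal/mol in electronic energy above the minimum at the reactant end of the path at ωB97M-V/def2-TZVP//B3LYP-D3(BJ)/def2-SVP in the gas phase.

Back to C6 and C10, the two ring carbons that hold the bridge: 50% into the stretch of the path in which the bonds change, the electronic energy at B3LYP-D3(BJ)/def2-SVP in the gas phase stands at 12.9 kcal/mol above the minimum at the reactant end of the path; C6-C2 is 1.89 Å long (bond order 0.45), C10-O11 is 2.05 Å long (0.26). The point at 50% of that stretch is not the path's end: its energy stands 64.0 kcal/mol above the minimum at the product end of the path. The step has a -51.1 kcal/mol reaction energy in electronic energy between the minima at the two ends of the path at B3LYP-D3(BJ)/def2-SVP in the gas phase.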